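Start from the drawing: `C/[CH:3]=[N+:7](/C)[O-:1].CCC/[CH:4]=[CH:6]\C>>CCC[C@H:4]1[O:1][N:7](C)[C@H:3](C)[C@H:6]1C`. What does it settle? C3 carries a methyl group and one hydrogen and is doubly bonded to N7. N7 carries a second methyl group and O1, with the formal positive charge on N7 and the formal negative charge on O1. In the other molecule a double bond joins C4, which carries a propyl group, to C6, which carries a methyl group. Two bonds form, C3-C6 and O1-C4, and a five-membered ring closes through C4, O1, N7, C3 and C6. C3-N7 and C6-C4 each drop to a single bond. As drawn, from left to right, this step is a 1,3-dipolar cycloaddition of a nitrone to an alkene.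

The drawing leaves three things open: how high is the barrier, what is the reaction energy, and how far does each number differ from level to level? The saddle point and the minima on both sides were optimised at B3LYP-D3(BJ)/def2-SVP, and every other level here is a single point on those geometries. At the saddle point the reacting atoms form a ring of five atoms, and the transition state is endo.

A number means nothing until its terms are known. What follows is electronic energy at B3LYP-D3(BJ)/def2-SVP in the gas phase, with each barrier counted from the separated molecules, wherever nothing else is named. What, then, does the geometry's own level say? The calculation finds an 11.7 kcal/mol barrier at B3LYP-D3(BJ)/def2-SVP in the gas phase, in electronic energy, above the separated molecules. Beside it stands a reaction energy of -29.5 kcal/mol at B3LYP-D3(BJ)/def2-SVP in the gas phase, in electronic energy, between the separate, relaxed molecules of the two sides.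

Is that barrier particular to this level? Take B3LYP/def2-SVP on the same structures. A single point there yields a 20.7 kcal/mol barrier at B3LYP/def2-SVP//B3LYP-D3(BJ)/def2-SVP in the gas phase, in electronic energy, above the separated molecules. For the two sides it yields a reaction energy of -22.5 kcal/mol at B3LYP/def2-SVP//B3LYP-D3(BJ)/def2-SVP in the gas phase, in electronic energy, between the separate, relaxed molecules of the two sides. With B3LYP-D3(BJ)/def2-SVP as the reference, B3LYP/def2-SVP//B3LYP-D3(BJ)/def2-SVP gives a barrier, counted from the separated molecules, that is 9.0 kcal/mol higher, in electronic energy in the gas phase.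

What of another functional on that basis set? Take ωB97X-D/def2-SVP. Its single point yields a 14.2 kcal/mol barrier at ωB97X-D/def2-SVP//B3LYP-D3(BJ)/def2-SVP in the gas phase, in electronic energy, above the separated molecules. The two sides are separated by a reaction energy of -36.2 kcal/mol at ωB97X-D/def2-SVP//B3LYP-D3(BJ)/def2-SVP in the gas phase, in electronic energy, between the separate, relaxed molecules of the two sides. With B3LYP-D3(BJ)/def2-SVP as the reference, ωB97X-D/def2-SVP//B3LYP-D3(BJ)/def2-SVP gives a barrier, counted from the separated molecules, that is 2.5 kcal/mol higher, in electronic energy in the gas phase.

And when only the basis set changes, to ωB97X-D/def2-TZVP? The answer is a 19.8 kcal/mol barrier at ωB97X-D/def2-TZVP//B3LYP-D3(BJ)/def2-SVP in the gas phase, in electronic energy, above the separated molecules. With it comes a reaction energy of -29.7 kcal/mol at ωB97X-D/def2-TZVP//B3LYP-D3(BJ)/def2-SVP in the gas phase, in electronic energy, between the separate, relaxed molecules of the two sides. With B3LYP-D3(BJ)/def2-SVP as the reference, ωB97X-D/def2-TZVP//B3LYP-D3(BJ)/def2-SVP gives a barrier, counted from the separated molecules, that is 8.1 kcal/mol higher, in electronic energy in the gas phase.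

Two levels remain to be checked. For ωB97M-V/def2-TZVP the calculation has a 17.9 kcal/mol barrier at ωB97M-V/def2-TZVP//B3LYP-D3(BJ)/def2-SVP in the gas phase, in electronic energy, above the separated molecules, along with a reaction energy of -33.5 kcal/mol at ωB97M-V/def2-TZVP//B3LYP-D3(BJ)/def2-SVP in the gas phase, in electronic energy, between the separate, relaxed molecules of the two sides. With B3LYP-D3(BJ)/def2-SVP as the reference, ωB97M-V/def2-TZVP//B3LYP-D3(BJ)/def2-SVP gives a barrier, counted from the separated molecules, that is 6.2 kcal/mol higher, in electronic energy in the gas phase. The last is M06-2X/6-311+G(d,p), with a 17.1 kcal/mol barrier at M06-2X/6-311+G(d,p)//B3LYP-D3(BJ)/def2-SVP in the gas phase, in electronic energy, above the separated molecules, along with a reaction energy of -33.8 kcal/mol at M06-2X/6-311+G(d,p)//B3LYP-D3(BJ)/def2-SVP in the gas phase, in electronic energy, between the separate, relaxed molecules of the two sides. With B3LYP-D3(BJ)/def2-SVP as the reference, M06-2X/6-311+G(d,p)//B3LYP-D3(BJ)/def2-SVP gives a barrier, counted from the separated molecules, that is 5.4 kcal/mol higher, in electronic energy in the gas phase.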